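`C[N:2](C)[C:5][CH3:4]`

The bonds to account for are H4-C5, which has to be made, and H4-C4, which has to be broken, in this reaction: `C[N:2](C)[C:5][CH3:4]>>C[N:2](C)[CH:5]=[CH2:4]`. The step drawn here, read from left to right, is a 1,2-shift of hydrogen in a singlet carbene.

Reactant first. It is a neutral molecule with no ring and no formal charge. Its carbene carbon is C5, and as drawn C5 has two bonded neighbours, N2 and C4, and carries no hydrogen. N2 is the nitrogen of a dimethylamino group: three single bonds, one to C5 and one to each of two methyl carbons. Those two methyl groups carry no reaction label, and none of their bonds changes in the drawing. C4 is a methyl carbon too, on the other side of C5, with three hydrogens. One of these is named H4, and it is the hydrogen that changes partners. The reacting atoms make a short chain: H4 on C4, C4 on C5, C5 on N2. Bond by bond, H4-C4 breaks, H4-C5 forms, and C4-C5 rises to a double bond. C5-N2 is drawn as a single bond on both sides. No atom enters or leaves, so reactant and product are isomers. What is new in the product is the double bond between C4 and C5 and the hydrogen on C5: C5 now bears the former H4, N2 and the doubly bonded C4, and C4 is a methylene end with its two remaining hydrogens.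

Gas phase, electronic energies, barriers from the reactant at its lowest located minimum; the geometries come from B3LYP-D3(BJ)/def2-SVP. Between B3LYP-D3(BJ)/def2-SVP and B3LYP-D3(BJ)/def2-TZVP this step's barrier moves by +1.7 kcal/mol: from 29.5 kcal/mol to 31.2 kcal/mol. For that change the class's median is +1.0 kcal/mol over 117 steps computed alike; eight of ten lie between +0.3 kcal/mol and +1.8 kcal/mol; this step lies inside that span. A next step of this class computed alike: its barrier at B3LYP-D3(BJ)/def2-SVP plus the class's median, give or take 0.8 kcal/mol, is what to expect at B3LYP-D3(BJ)/def2-TZVP: it held in eight of ten or more of these steps. For this step the sum is 30.5 kcal/mol and the barrier at B3LYP-D3(BJ)/def2-TZVP 31.2 kcal/mol: 0.7 kcal/mol apart, within the allowance; without the median added the miss is 1.7 kcal/mol; this step is one of the 117 steps counted.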